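In this review's case the reacting atoms sit in a secondary amine, `C=C[CH2:3][NH:5][C:2](C)(C)[CH2:8]C`, and N5 carries two different carbon groups. C3 is a methylene carbon bearing a vinyl group and the hydrogen H3. C2 bears two methyl groups and an ethyl group, whose methylene carbon is C8. The step as drawn is `C=C[CH2:3][NH:5][C:2](C)(C)[CH2:8]C>>C=C/[CH:3]=[NH+:5]/[C-:2](C)C.C[CH3:8]`. C8-H3 forms, while C2-C8 and C3-H3 break, so ethane leaves. In the other fragment N5 carries a formal positive charge and is doubly bonded to C3, and C2 carries a formal negative charge.

From these structures one would expect a strongly endothermic step, since the two methyl groups should do little for the negative charge at C2. The forecaster argued that the barrier should lie at least as high as that endothermicity. It expected the hydrogen transfer and the stretching of C2-C8 to add further cost. The forecaster judged the barrier from these costs. So endothermic a step should have a transition state that lies late on the path. The forecaster reasoned that C8 would become a good hydrogen acceptor only once C2-C8 had loosened. C3-H3 should therefore lengthen substantially before C8-H3 has formed much. The forecaster pictured a path in two stages around its single transition state. The opening stage should stretch C2-C8 and take H3 off C3, and the closing stage should complete the transfer to C8.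

The level is B3LYP-D3(BJ)/def2-SVP in the gas phase and the energies are given in electronic energy, unless something else is named; a barrier is counted from the minimum at the reactant end of the path. Throughout, the bond orders are of Wiberg's kind, in the IAO basis. For the bonds C8-H3, C2-C8 and C3-H3, at 1% of the stretch of the path in which the bonds change the electronic energy at B3LYP-D3(BJ)/def2-SVP in the gas phase is 28.3 kcal/mol above the minimum at the reactant end of the path, with C8-H3 at 2.16 Å (bond order 0.01), C2-C8 at 1.93 Å (0.85), C3-H3 at 1.10 Å (0.90).

Where does the transition state lie? The transition state lies at 65% of the stretch of the path in which the bonds change. With the same three bonds in view, at 65% of the stretch of the path in which the bonds change the electronic energy at B3LYP-D3(BJ)/def2-SVP in the gas phase is 70.2 kcal/mol above the minimum at the reactant end of the path, with C8-H3 at 1.47 Å (bond order 0.43), C2-C8 at 2.43 Å (0.33), C3-H3 at 1.36 Å (0.51). At 65% of that stretch the path is not yet at its end: the energy there lies 43.3 kcal/mol above the minimum at the product end of the path. The calculation finds a reaction energy of 26.9 kcal/mol in electronic energy between the minima at the two ends of the path at B3LYP-D3(BJ)/def2-SVP in the gas phase.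

How high is the barrier? The calculation gives a barrier of 70.2 kcal/mol in electronic energy above the minimum at the reactant end of the path at B3LYP-D3(BJ)/def2-SVP in the gas phase. Beside it stands a barrier of 79.6 kcal/mol in electronic energy above the minimum at the reactant end of the path at ωB97M-V/def2-TZVP//B3LYP-D3(BJ)/def2-SVP in the gas phase. On the height of this saddle point, the blind forecast of 75.0 kcal/mol for the barrier in electronic energy above the minimum at the reactant end of the path at B3LYP-D3(BJ)/def2-SVP in the gas phase came out 4.8 kcal/mol too high. The blind forecast that the transition state would be late does not hold: judged by how far the bond changes have come, the transition state is central. At the transition state, C3-H3 is less advanced than C2-C8.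

Around the migrating H3, C3-H3 is half changed at 67% of the stretch of the path in which the bonds change, and C8-H3 is half changed at 67% of that stretch. Turning to the sequence, the blind forecast that C3-H3 would change before C8-H3 along the path stays open: the calculation does not settle it. The forecast that the path would run in two stages does not hold: along the path the bonds change in one stage. This step's reaction energy is better taken from ωB97M-V/def2-TZVP, which on the same geometries gives +37.9 kcal/mol.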